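`C/[N+:6]([CH2-:2])=[CH:1]\C#N.C/[CH:7]=[CH:5]/[N+](=O)[O-]`

Both reactions start from the same ylide, `C/[N+:6]([CH2-:2])=[CH:1]\C#N`. Its reacting ends are C1, which carries a cyano group, and C2, a bare methylene end; N6 between them carries a methyl group. The partner is an alkene, C7 joined to C5 by a double bond, with a methyl group on C7. C1-C7 forms and C2-C5 forms, so a five-membered ring closes, and both members go through an exo transition state.

What is changed? Only the group on C5, an atom that receives one of the new bonds. In the nitro member the alkene is `C/[CH:7]=[CH:5]/[N+](=O)[O-]`, in the cyano member `C/[CH:7]=[CH:5]/C#N`.

What would one make of this change from the structures alone? The forecaster reasoned that the ylide hands electron density to the alkene as the new bonds begin. It thought that the barrier would depend on how well the alkene takes up that density. The forecaster judged the nitro group to be the stronger acceptor of the two. It expected the nitro member to have the lower barrier, with a clear gap between the members.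

For what follows, energies are given in electronic energy at ωB97M-V/def2-TZVP//B3LYP-D3(BJ)/def2-SVP in the gas phase, unless something else is named, and a barrier is counted from the separated molecules. On the order of the two members, the blind forecast that the nitro member would have the lower barrier holds: the barrier in electronic energy above the separated molecules at ωB97M-V/def2-TZVP//B3LYP-D3(BJ)/def2-SVP in the gas phase for the cyano member, -1.2 kcal/mol, is higher than that for the nitro member, -4.7 kcal/mol. As to the size of the difference, the blind forecast of 4.0 kcal/mol for the gap by which the nitro member would lie below the other, both barriers taken in electronic energy above the separated molecules at ωB97M-V/def2-TZVP//B3LYP-D3(BJ)/def2-SVP in the gas phase, came out 0.5 kcal/mol too large, which counts as a hit. Put as one number, the barrier in electronic energy above the separated molecules at ωB97M-V/def2-TZVP//B3LYP-D3(BJ)/def2-SVP in the gas phase of the nitro member lies 3.5 kcal/mol below that of the cyano member.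

Where on the path do the saddle points lie? According to the calculation, the transition state is early in both members. To speak of how far bonds have changed, one convention is needed: the bond orders are of Wiberg's kind, in the IAO basis, at B3LYP-D3(BJ)/def2-SVP. With that settled, the two members are about the same in the C1-C7 distance and the mean share of their change in bond order that the two forming bonds have made, all at the transition state.

The changed group stands on C5. The bond to ask about next is C2-C5. In the optimised structures, C2-C5 at the transition state of the nitro member, 2.55 Å, is longer than that bond at the transition state of the cyano member, 2.47 Å. Within the nitro member, C1-C7 at the transition state of the nitro member, 2.28 Å, is shorter than C2-C5, 2.55 Å. Within the cyano member, C1-C7 at the transition state of the cyano member, 2.29 Å, is shorter than C2-C5, 2.47 Å.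

How evenly do the bonds change in each member? The computed answer is that the synchronicity at the transition state of the cyano member, 0.86, is larger than that at the transition state of the nitro member, 0.76.

Where does each step end? At the ring products, the reaction energy in electronic energy between the separate, relaxed molecules of the two sides at ωB97M-V/def2-TZVP//B3LYP-D3(BJ)/def2-SVP in the gas phase for the nitro member, -65.1 kcal/mol, is lower than that for the cyano member, -62.6 kcal/mol.

How do the two barriers stand at the geometry's own level? There, the barrier in electronic energy above the separated molecules at B3LYP-D3(BJ)/def2-SVP in the gas phase for the cyano member, -3.8 kcal/mol, is higher than that for the nitro member, -8.1 kcal/mol.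

And the C2-C5 distance set beside the barrier?

In this pair the lower barrier in electronic energy above the separated molecules at ωB97M-V/def2-TZVP//B3LYP-D3(BJ)/def2-SVP in the gas phase goes with the longer C2-C5 distance at the transition state.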